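Start with what sits around the reacting atoms in `[H]/N=C1\[O:2][CH2:5][C@@:7]12CN2`. C5 is a methylene carbon in a four-membered ring, bonded to the ring oxygen O2 on one side and to C7 on the other, and H5 is one of its two hydrogens. C7 is a spiro carbon with no hydrogen of its own: it belongs to the four-membered ring and also to a three-membered ring that holds a nitrogen. The remaining ring carbon, between O2 and C7, carries an imine group outside the ring.

The product is `[H]/N=C(\[O+:2]=[CH-:5])[C@H:7]1CN1`. To get there, C5-C7 breaks, so the four-membered ring opens. H5 leaves its carbon as C5-H5 breaks, and it ends up on the neighbouring atom as C7-H5 forms. The small nitrogen ring and the imine group are drawn unchanged. C5 is left with one hydrogen and a formal negative charge, O2 takes a formal positive charge, and O2-C5 rises to a double bond. At the saddle point C5, H5 and C7 form a three-membered ring of reacting atoms, with O2-C5 lying outside it.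

A synthetic chemist who meets a barrier for such a step in a paper has a practical question. How high is the climb, and how does the number depend on the level at which it is evaluated? The convention comes before any energy: what follows is electronic energy at B3LYP-D3(BJ)/def2-SVP in the gas phase wherever nothing else is named, with each barrier counted from the minimum at the reactant end of the path. The saddle point and the minima on both sides were optimised there, and the other two levels are single points on those structures.

Take the shifts one at a time, starting with the level that keeps the same basis set. In the calculation, going from B3LYP-D3(BJ)/def2-SVP to B3LYP/def2-SVP//B3LYP-D3(BJ)/def2-SVP, in electronic energy in the gas phase, moves the barrier, counted from the minimum at the reactant end of the path, by 0.5 kcal/mol, which counts as about the same. Next comes the level with another name and another basis set, where going from B3LYP-D3(BJ)/def2-SVP to M06-2X/def2-TZVP//B3LYP-D3(BJ)/def2-SVP, in electronic energy in the gas phase, raises the barrier, counted from the minimum at the reactant end of the path, by 2.6 kcal/mol.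

With the shifts told, the barriers themselves can be set side by side in the same order of levels: the barrier in electronic energy above the minimum at the reactant end of the path in the gas phase, always with the saddle point and the minima on both sides as optimised at B3LYP-D3(BJ)/def2-SVP, comes to 85.5 kcal/mol at B3LYP-D3(BJ)/def2-SVP, 86.0 kcal/mol at B3LYP/def2-SVP and 88.0 kcal/mol at M06-2X/def2-TZVP.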